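Bonds in play, as labelled in `C[C:4](=[O:1])[N-:7][N+:5]#[C:8]c1cccc(C(F)(F)F)c1>>C[c:4]1[o:1][c:8](-c2cccc(C(F)(F)F)c2)[n:5][n:7]1`: C8-O1, N7-C4, C8-N5 and C4-O1. The step drawn here, read from left to right, is a ring closure of an N-acyl nitrile imine to a 1,3,4-oxadiazole.

The reactant, `C[C:4](=[O:1])[N-:7][N+:5]#[C:8]c1cccc(C(F)(F)F)c1`, is an open chain with a pair of formal charges in its middle. Reading along it, O1 is doubly bonded to C4, C4 is singly bonded to N7, N7 is singly bonded to N5, and N5 is triply bonded to C8. N7 carries the formal negative charge and N5 the formal positive charge, so the molecule as a whole is neutral. C4 also bears a methyl group, which completes the acyl group on N7. C8 bears the aryl ring, a benzene ring with a trifluoromethyl group in the meta position relative to C8.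

So the chain O1, C4, N7, N5, C8 has five atoms, with O1 at one end and C8 at the other, and joining those two ends closes a ring. C8-O1 forms, and this is the one new bond of the step. C4-O1 drops to a single bond. N7-C4 rises to a double bond. C8-N5 goes from the triple bond as drawn to a double bond. The list of changes holds no bond that breaks outright. The bond between the two nitrogens is drawn single on both sides of the arrow, and the methyl group and the aryl ring stay on their carbons.

What is new in the product, `C[c:4]1[n:7][n:5][c:8](-c2cccc(C(F)(F)F)c2)[o:1]1`, is the five-membered ring closed through O1, which now bears two carbons, C4 and C8; both nitrogens in this neutral ring are free of formal charge.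

Both barriers count from the reactant at its lowest located minimum, at B3LYP-D3(BJ)/def2-SVP in the gas phase, with geometries and harmonic frequencies of that level; in this class one molecule passes through the saddle point. Vibrations keep half a quantum each even at absolute zero: the zero-point energy; its change on the way to the saddle point goes into the barrier. In electronic energy 6.0 kcal/mol, with zero-point energy 5.7 kcal/mol: this reaction's correction comes to -0.3 kcal/mol. Four in five of 97 counted reactions of the class show a correction from -0.5 kcal/mol to -0.3 kcal/mol, median -0.4 kcal/mol. For a further reaction of the class: its electronic barrier less 0.4 kcal/mol, margin 0.1 kcal/mol: enough in at least four of five counted reactions. Here: 5.6 kcal/mol with the median correction, 5.7 kcal/mol by the calculation: 0.1 kcal/mol apart, inside the margin.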